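Look at the groups around the reacting atoms in `C=[C:7]1C[CH:5]=[CH:6][N:8]1O>>C=[C:7]1C[CH:5]1/[CH:6]=[N:8]/O`: you see a hydroxyl group on N8 and a terminal methylene carbon double-bonded to C7. In this step, as in every member of its class, a carbon-carbon bond forms, a carbon-nitrogen bond breaks, a carbon-nitrogen single bond becomes a double bond and a carbon-carbon double bond becomes a single bond; the members are steps that start from one molecule, all from two public data sets and recomputed here. Membership goes by the changing bonds and by which of them share an atom, not by what else the molecule bears; the largest member has 10 non-hydrogen atoms.

What is the starting molecule? You have a five-membered ring of C7, a ring methylene, C5, C6 and N8, with a double bond between C5 and C6 and a second double bond outside the ring, at C7. What does each reacting atom carry? C5 and C6 carry one hydrogen each, C7 carries none, and N8 is bonded to C6, C7 and the hydroxyl oxygen.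

Now, which bonds change? C7-C5 forms, between two atoms that are already linked through the ring methylene. N8-C7 breaks, and this opens the five-membered ring. N8-C6 rises to a double bond, and C6-C5 drops to a single bond. At the saddle point, C5, C6, N8 and C7 form a ring of four atoms.

And what is new in the product? You now have a three-membered carbon ring of C5, C7 and the ring methylene. C5 bears the new side chain through C6, and C6 is double-bonded to N8, which now carries C6 and the hydroxyl group.

One level throughout, B3LYP-D3(BJ)/def2-SVP, geometries and harmonic frequencies included; 298.15 K, an ideal gas at 1 atm; in this class one molecule passes through the saddle point; each barrier is taken from the minimum at the reactant end of the path. A Gibbs free energy of activation adds to the electronic barrier the changes in zero-point energy, thermal enthalpy and, times minus the temperature, entropy. In electronic energy the barrier is 73.7 kcal/mol, in free energy 70.1 kcal/mol: this step's correction comes to -3.6 kcal/mol. One molecule keeps its translation and nearly all its rotation: the entropy term alone comes to -0.8 kcal/mol. 194 steps of the class are counted: their median correction is -1.7 kcal/mol, and four of five run from -3.4 kcal/mol to -0.6 kcal/mol; this step's correction lies under that range. For a further step of the class: its electronic barrier less 1.7 kcal/mol, margin 1.7 kcal/mol: enough in at least four of five counted steps. Checked on this step itself: 72.0 kcal/mol from the rule, 70.1 kcal/mol from the calculation, a distance of 1.9 kcal/mol, outside the margin.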